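Bonds to make and unmake, by label, for `O=[C:6]=[CH:3]C(F)(F)F.COC(=O)OC[CH:8]=[O:7]>>COC(=O)OC[C@@H:8]1[C@H:3](C(F)(F)F)[C:6](=O)[O:7]1`: C3-C8 forms, C6-O7 forms, C3-C6 drops to a single bond and C8-O7 drops to a single bond. Nothing leaves: every atom of both reactants ends up in the one product.

One reactant is `O=[C:6]=[CH:3]C(F)(F)F`, a ketene. C6 carries two double bonds, one to its own oxygen and one to C3. C3 carries one hydrogen and the trifluoromethyl group.

The other reactant is `COC(=O)OC[CH:8]=[O:7]`, an aldehyde. C8 is the carbonyl carbon, double-bonded to O7, and it also carries one hydrogen and a methylene. That methylene leads through an oxygen into a methyl carbonate, whose atoms bear no labels and whose bonds all stay as drawn.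

Now follow the connections. C3 takes C8 as a new neighbour, and C6 takes O7 as a new neighbour. O7 stays bonded to C8 and C6 stays bonded to C3, so a ring closes. The right side is `COC(=O)OC[C@H:8]1[O:7][C:6](=O)[C@H:3]1C(F)(F)F`, a beta-lactone whose four-membered ring is C8, C3, C6 and O7.

Valence check, atom by atom. C3 ends with single bonds to C6, C8, its hydrogen and the trifluoromethyl carbon. C8 ends with single bonds to C3, O7, its hydrogen and the methylene. O7 is the ring oxygen, with two single bonds, to C8 and C6. C6 ends with single bonds to C3 and O7 and keeps the double bond to its own oxygen: it goes in with two double bonds and comes out with one, as the lactone carbonyl carbon. C3 and C8 are stereocentres on the right side, both drawn with a set configuration.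

That closes the bookkeeping on the structures. The height of the saddle point between the two sides comes next.

Each number in a solvent rests on single points at the gas-phase geometries, in electronic energy at B3LYP-D3(BJ)/def2-SVP, and is set against the gas phase; the barrier is counted from the complex of the two partners; up to 0.5 kcal/mol counts as about the same. The calculation gives a barrier of 29.6 kcal/mol in the gas phase. The conductor-like model lowers the barrier by 1.5 kcal/mol in acetonitrile and lowers it by 0.8 kcal/mol in toluene. SMD lowers the barrier by 1.9 kcal/mol in acetonitrile and lowers it by 0.7 kcal/mol in toluene. For each solvent the two continuum models, the conductor-like one and SMD, give barriers within 0.5 kcal/mol of each other. By charge is meant the IAO charge. The labelled atoms as drawn are C3 and C6 of the ketene and C8 and O7 of the aldehyde; C3-C8 and C6-O7 are the bonds that form, and C3-C6 and C8-O7 each drop to a single bond. At the transition state the labelled atoms bear about as much charge, signs aside, as at the reactant end of the path. Take 100 steps computed alike whose labelled atoms bear about as much charge, signs aside, at the transition state: acetonitrile in the conductor-like model lowers the barrier in 54 of them, leaves it about the same in 33 and raises it in 13; this step is among the 54 with the lower barrier; in SMD acetonitrile lowers this step's barrier.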